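From `[cH:3]1[cH:10][n:7][n:5][cH:11][n:4]1.CC(C)C[CH:9]=[CH2:2]>>CC(C)C[C@@H:9]1[C@@H:11]2[N:5]=[N:7][C@@H:10]([CH:3]=[N:4]2)[CH2:2]1`, the new bonds C10-C2 and C11-C9 have to form, and C2-C9 drops to a single bond. As drawn, from left to right, this step is a Diels-Alder reaction of an azine with an alkene. No atom pair loses its bond entirely. The azine is a six-membered ring of three carbons and three nitrogens, with a hydrogen on each carbon and no other substituent. Around its ring, C3 is joined to C10, C10 to N7, N7 to N5, N5 to C11, C11 to N4 and N4 back to C3. The alkene is a terminal one: C2 is a methylene end, and C9 carries one hydrogen and an isobutyl group. The new C10-C2 bond joins that methylene end to the azine, and the new C11-C9 bond joins the substituted alkene carbon to the azine carbon flanked by two nitrogens. N7-N5 and C3-N4 rise to double bonds. C10-N7, N5-C11, C3-C10 and C11-N4 drop to single bonds. The product is a bicycle with C10 and C11 as bridgeheads, linked by three bridges of two atoms each: N5 and N7, N4 and C3, C9 and C2. It is drawn as one stereoisomer, with configuration specified at C9, C10 and C11. Reaction energies are differences between the separate, relaxed molecules of the two sides; one set of geometries, optimised at B3LYP-D3(BJ)/def2-SVP, serves both levels; the comparison is of electronic energies in the gas phase. From B3LYP/def2-SVP to B3LYP-D3(BJ)/def2-SVP this step's reaction energy goes from -7.6 kcal/mol to -16.1 kcal/mol; the shift is -8.5 kcal/mol. In this class, with 586 steps counted, the median shift is -10.4 kcal/mol and eight of ten fall between -12.3 kcal/mol and -8.6 kcal/mol; among those counted, this step lies over that span. On a further step of the class, its reaction energy at B3LYP/def2-SVP less 10.4 kcal/mol stands for the one at B3LYP-D3(BJ)/def2-SVP; 1.9 kcal/mol is the margin, as far as that span reaches from the median; what the margin covers is the shift's spread among the counted steps, not the error of either level. On this step: -7.6 kcal/mol less 10.4 kcal/mol gives -18.0 kcal/mol, against -16.1 kcal/mol at B3LYP-D3(BJ)/def2-SVP, 1.9 kcal/mol away, inside the margin; a step beyond the span's end nearer the median can still lie inside the margin, which is the span's longer side.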